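`COC(OC)[C:7](=[S:4])[O:3][c:6]1ccccc1`

The bond C6-S4 has to be made and the bond C6-O3 has to be broken in `COC(OC)[C:7](=[S:4])[O:3][c:6]1ccccc1>>COC(OC)[C:7]([S:4][c:6]1ccccc1)=[O:3]`. As drawn, from left to right, this step is a 1,3 shift of an aryl group from oxygen to sulfur in O-aryl thiono compounds. The reactant is a thiono ester. Its central carbon, C7, carries S4 through a double bond and O3 through a single bond, and its third substituent is a dimethoxymethyl group, a carbon bearing one hydrogen and two methoxy groups. O3 links C7 to the phenyl ring, and C6 is the ring carbon attached to O3. The phenyl ring carries no substituent other than O3. S4 is a terminal atom, bonded to C7 alone, and the path from C6 to S4 in the reactant runs through O3 and C7. The atom that gives up C6 and the atom that receives it are both attached to C7. Neither structure carries a formal charge. In the product, C6 bears S4 in place of O3, and S4 links C7 to the phenyl ring. O3-C7 rises to a double bond, which leaves O3 as the terminal atom, and C7-S4 drops to a single bond. In this class one molecule passes through the saddle point; level, geometries and harmonic frequencies: B3LYP-D3(BJ)/def2-SVP; an ideal gas, 298.15 K, 1 atm; barriers count from the reactant at its lowest located minimum. A free energy of activation holds more than the electronic barrier: the changes in zero-point energy and thermal enthalpy, and the entropy change times minus the temperature. A correction of -1.1 kcal/mol leads from this step's barrier of 41.6 kcal/mol in electronic energy to 40.5 kcal/mol in free energy. Four in five corrections among 253 counted steps of this class fall between -1.8 kcal/mol and -0.4 kcal/mol; the median is -1.1 kcal/mol; the step told here lies inside that range. The electronic barrier of a further step, lowered by 1.1 kcal/mol, estimates the barrier in free energy; the margin, 0.7 kcal/mol, was enough for at least four in five counted steps. Checked on this step itself: 40.5 kcal/mol from the rule, 40.5 kcal/mol from the calculation, a distance of 0.0 kcal/mol, inside the margin.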